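I start at the reactant end, where every bond stands as drawn on the left. Two molecules meet there, an alcohol and an imine, and I write the step out with its labels: `C[CH2:1][OH:6].CS(=O)(=O)/[N:4]=[CH:7]/C>>C[CH:1]=[O:6].CS(=O)(=O)[NH:4][CH2:7]C`. The step drawn here, read from left to right, is an uncatalysed transfer of two hydrogens from an alcohol to an imine.

Now I read the left side atom by atom. C1 carries O6, H1, a second hydrogen and a methyl group. O6 carries H6. N4 is doubly bonded to C7 and carries the methanesulfonyl group. C7 carries a methyl group and one hydrogen.

Then the right side. C1 and O6 are doubly bonded in an aldehyde. The former H1 sits on C7. The former H6 sits on N4. C7 now has two hydrogens, and N4 is singly bonded to C7.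

I set the two sides against each other. Two bonds form, H1-C7 and H6-N4. Two bonds break, H1-C1 and O6-H6. C1-O6 rises to a double bond. C7-N4 drops to a single bond. H1 goes from carbon to carbon. H6 goes from oxygen to nitrogen. Both hydrogens leave the alcohol and land on the imine. The methyl groups and the methanesulfonyl group stay as drawn on both sides.

That settles the drawing. The path between the two ends is what I work through now, and I fix my terms for it. The setting, unless another is named: electronic energy, B3LYP-D3(BJ)/def2-SVP, the gas phase, with a barrier measured from the complex of the two partners. The charges are IAO charges and the bond orders are of Wiberg's kind, in the IAO basis.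

I look at the forming bonds, H1-C7 and H6-N4, and at the breaking bonds beside them. In the calculation, at 25% of the stretch of the path in which the bonds change, the electronic energy at B3LYP-D3(BJ)/def2-SVP in the gas phase is 19.8 kcal/mol above the complex of the two partners, with H1-C7 at 1.68 Å (bond order 0.12), H6-N4 at 1.57 Å (0.17), H1-C1 at 1.12 Å (0.82), O6-H6 at 0.99 Å (0.71).

Where does the transition state lie? The transition state is reached at 51% of the stretch of the path in which the bonds change.

How high is the barrier there? The calculation finds a barrier that comes to 31.5 kcal/mol in electronic energy above the complex of the two partners at B3LYP-D3(BJ)/def2-SVP in the gas phase. Beside it stands a barrier that comes to 36.0 kcal/mol in electronic energy above the complex of the two partners at ωB97M-V/def2-TZVP//B3LYP-D3(BJ)/def2-SVP in the gas phase.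

How far have the bond changes come at that point? Judged by how far the bond changes have come at the transition state, 48% on average (under 40% early, over 60% late), the transition state is central; the per cent of the stretch says where it lies on the way, which is another measure. The path has a single stage.

Now I turn to H1-C1 and O6-H6, the two bonds that break, and read them beside the two that form. On the computed path, at 76% of the stretch of the path in which the bonds change, the electronic energy at B3LYP-D3(BJ)/def2-SVP in the gas phase is 17.4 kcal/mol above the complex of the two partners, with H1-C7 at 1.13 Å (bond order 0.79), H6-N4 at 1.04 Å (0.77), H1-C1 at 1.64 Å (0.14), O6-H6 at 1.52 Å (0.13).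

From the point at 76% of that stretch the energy has 25.3 kcal/mol yet to fall to the minimum at the product end of the path. The calculation gives a reaction energy that comes to -7.9 kcal/mol in electronic energy between the minima at the two ends of the path at B3LYP-D3(BJ)/def2-SVP in the gas phase.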